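`CC(=O)[N:6]=[S@:4](C)[CH2:3][CH:5]=[CH2:2]`

Sulfur S4 carries a methyl group, the allyl chain through C3, and a double bond to N6, and N6 in turn carries an acetyl group. The other end of the allyl chain is the alkene carbon C2, joined by its double bond to C5. The reaction as drawn is `CC(=O)[N:6]=[S@:4](C)[CH2:3][CH:5]=[CH2:2]>>CC(=O)[N:6]([CH2:2][CH:5]=[CH2:3])[S:4]C`. The step drawn here, read from left to right, is a [2,3] rearrangement of an allyl sulfilimine to an N-allyl sulfenamide. The drawing shows what must change: C2-N6 forms and C3-S4 breaks, while C5-C3 rises to a double bond and C2-C5 and S4-N6 drop to single bonds. S4 keeps its methyl group, and N6 keeps the acetyl group and stays attached to S4.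

From these structures the forecaster reasoned that nitrogen would attack C2 within a cyclic array. The forecaster thought such a cyclic shift would be easy, with bond making and bond breaking well synchronized. The forecaster expected the acetyl group on N6 to slow the shift. The forecaster pictured the reactant as a high-energy species with charge separated between sulfur and nitrogen. It reasoned that the product would be a neutral amide with an ordinary sulfenamide link. It judged that the new C2-N6 bond would be strong and that the C3-S4 bond would be weak. From this it expected the step to release energy.

Energies are given in electronic energy at ωB97M-V/def2-TZVP//B3LYP-D3(BJ)/def2-SVP in the gas phase, unless something else is named, and a barrier is counted from the reactant at its lowest located minimum. The calculation gives a 24.7 kcal/mol barrier in electronic energy above the reactant at its lowest located minimum at ωB97M-V/def2-TZVP//B3LYP-D3(BJ)/def2-SVP in the gas phase. Concerning the height of this climb, the blind forecast of 20.0 kcal/mol for the barrier in electronic energy above the reactant at its lowest located minimum at ωB97M-V/def2-TZVP//B3LYP-D3(BJ)/def2-SVP in the gas phase came out 4.7 kcal/mol too low.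

Zero-point energy is the next term, and it brings a 24.0 kcal/mol barrier in electronic energy with zero-point energy above the reactant at its lowest located minimum at ωB97M-V/def2-TZVP//B3LYP-D3(BJ)/def2-SVP in the gas phase. Enthalpy comes next with a 23.6 kcal/mol barrier in enthalpy above the reactant at its lowest located minimum at ωB97M-V/def2-TZVP//B3LYP-D3(BJ)/def2-SVP in the gas phase. Going from electronic energy to enthalpy at B3LYP-D3(BJ)/def2-SVP in the gas phase lowers the barrier, counted from the reactant at its lowest located minimum, by 1.1 kcal/mol. Free energy in the harmonic treatment comes to a 25.0 kcal/mol barrier in free energy (harmonic, 1 atm) above the reactant at its lowest located minimum at ωB97M-V/def2-TZVP//B3LYP-D3(BJ)/def2-SVP in the gas phase. The treatment of low modes after Grimme brings a 24.7 kcal/mol barrier in free energy (low modes after Grimme, 1 atm) above the reactant at its lowest located minimum at ωB97M-V/def2-TZVP//B3LYP-D3(BJ)/def2-SVP in the gas phase.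

The standard state of a free energy for dissolved molecules is a unit concentration of each species. Taking that standard state in the harmonic treatment yields a 25.0 kcal/mol barrier in free energy (harmonic, 1 M) above the reactant at its lowest located minimum at ωB97M-V/def2-TZVP//B3LYP-D3(BJ)/def2-SVP in the gas phase. The low modes after Grimme on the same state yield a 24.7 kcal/mol barrier in free energy (low modes after Grimme, 1 M) above the reactant at its lowest located minimum at ωB97M-V/def2-TZVP//B3LYP-D3(BJ)/def2-SVP in the gas phase.

Where the step leads comes last. The path closes with a reaction energy of -19.1 kcal/mol in electronic energy between the minima at the two ends of the path at ωB97M-V/def2-TZVP//B3LYP-D3(BJ)/def2-SVP in the gas phase. The path also carries a reaction energy of -26.5 kcal/mol in electronic energy between the minima at the two ends of the path at B3LYP-D3(BJ)/def2-SVP in the gas phase. The two sides also have a reaction energy of -20.1 kcal/mol in electronic energy between the separate, relaxed molecules of the two sides at ωB97M-V/def2-TZVP//B3LYP-D3(BJ)/def2-SVP in the gas phase. The blind forecast of -30.0 kcal/mol for the reaction energy in electronic energy between the separate, relaxed molecules of the two sides at ωB97M-V/def2-TZVP//B3LYP-D3(BJ)/def2-SVP in the gas phase came out 9.9 kcal/mol too low.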